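The bonds that form and break are read off this drawing of the step: `[RhH:4]<-1(<-[C-]#[O+])(<-[CH:1](Cc2c(SC)nc3nc(C(c4ccccc4)=O)cn3c2C)=[CH2:5]1)(<-[P](C1CCCCC1)(C1CCCCC1)C1CCCCC1)<-[C-:3]#[O+]>>[Rh:4](<-[P](C1CCCCC1)(C1CCCCC1)C1CCCCC1)(<-[C-]#[O+])([C@@H:1]([CH3:5])Cc1c(SC)nc2n(cc(C(c3ccccc3)=O)n2)c1C)<-[C-:3]#[O+]`. As drawn, C5-H4 forms, and Rh4-H4 and Rh4-C5 break. As drawn, the step is an insertion of an alkene into a rhodium-hydrogen bond that gives the branched alkyl. In the starting complex Rh4 bears tricyclohexylphosphine and two carbon monoxide ligands. Beside these ligands, H4 sits on Rh4 as a hydride, and C1 and C5 form the alkene, held side-on through both carbons. C5 is the terminal methylene carbon. C1 bears a methylene link to a pyrimidine ring fused to an imidazole ring. The pyrimidine ring carries a methylthio group and a methyl group on the two carbons flanking that link, and the imidazole ring carries a benzoyl group. In the end drawing, Rh4 is bonded to C1, C5 has become a methyl group on C1, and C1 is a stereocentre that still bears the methylene link. A neural network potential named OrbMol v2 yielded both geometries and energies.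

The drawing leaves several matters open. How does the alkene lie against the hydride at the outset? The alkene starts turned across the bond from Rh4 to H4 and must line up on the way. How far has H4 travelled at the top of the barrier? In the starting form Rh4-H4 is 1.56 Å, at the top of the barrier 1.61 Å. C5-H4 goes from 1.62 Å at the top of the barrier to 1.09 Å in the final form. How do the two alkene carbons stand towards the metal at that point? Rh4-C5 reads 2.24 Å at the top of the barrier, and at the top of the barrier Rh4-C1 stands at 2.13 Å. What angles does the moving hydrogen make? The angle C1-Rh4-H4 measures 76° at the top of the barrier, and at the top of the barrier the angle Rh4-H4-C5 comes to 88°. What becomes of the alkene bond itself? In the starting form C1-C5 is 1.39 Å, at the top of the barrier 1.43 Å, in the final form 1.53 Å. Does the carbonyl ligand through C3 respond? Rh4-C3 runs from 1.93 Å in the starting form to 1.90 Å at the top of the barrier and to 1.89 Å in the final form.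

What does the passage cost, and where does it end? OrbMol v2 was fitted to ωB97M-V/def2-TZVPD; a small network trained at this level on like steps corrected the electronic energies. With the geometries in hand, the energies follow. Numbers mean gas-phase electronic energy, measured from the starting form. The hydride and alkene must cross a 14.7 kcal/mol barrier. One initial conformer stands behind the barrier. The end lies 4.8 kcal/mol below the start, which leaves 19.5 kcal/mol for the reverse step.

What do these figures leave aside? Electronic energies hold no zero-point energy, while a hydrogen moves in this step. Forms with the ligands rearranged were not computed. This is one step of the cycle, from a complex taken as already formed.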